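`C[C:8](=[CH2:5])[C:6](c1ccoc1)=[N+:4]=[N-:2]`

The question: how high is the barrier of this step, and which number stands for it in each kind of energy?

The diazo carbon C6 carries a furan ring, and its neighbour C8 carries a methyl group and, by a double bond, the methylene end C5. The chain C5, C8, C6, N4, N2 holds five atoms, with C5 at one terminus and the terminal nitrogen N2 at the other. The step as drawn is `C[C:8](=[CH2:5])[C:6](c1ccoc1)=[N+:4]=[N-:2]>>C[C:8]1=[C:6](c2ccoc2)[N:4]=[N:2][CH2:5]1`. The step drawn here, read from left to right, is a 1,5-electrocyclisation of a vinyldiazo compound to a 3H-pyrazole. Reading the two sides, C5-N2 forms and closes a ring. C8-C6 rises to a double bond, and C5-C8 and C6-N4 each drop to a single bond. The product holds a five-membered ring.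

How high is the saddle point on the way there, and what becomes of the number as other kinds of energy replace the bare electronic energy? Throughout, the level is ωB97M-V/def2-TZVP//B3LYP-D3(BJ)/def2-SVP in the gas phase, the energies are given in electronic energy and a barrier is counted from the reactant at its lowest located minimum, unless something else is named. The step faces a barrier that comes to 24.0 kcal/mol in electronic energy above the reactant at its lowest located minimum at ωB97M-V/def2-TZVP//B3LYP-D3(BJ)/def2-SVP in the gas phase.

Zero-point energy comes next, and the calculation places the step at a barrier that comes to 23.1 kcal/mol in electronic energy with zero-point energy above the reactant at its lowest located minimum at ωB97M-V/def2-TZVP//B3LYP-D3(BJ)/def2-SVP in the gas phase. At B3LYP-D3(BJ)/def2-SVP in the gas phase, electronic energy with zero-point energy in place of electronic energy moves the barrier, counted from the reactant at its lowest located minimum, by 0.9 kcal/mol: the two values count as about the same. Counted in enthalpy, the step has a barrier that comes to 22.5 kcal/mol in enthalpy above the reactant at its lowest located minimum at ωB97M-V/def2-TZVP//B3LYP-D3(BJ)/def2-SVP in the gas phase. At B3LYP-D3(BJ)/def2-SVP in the gas phase, enthalpy in place of electronic energy lowers the barrier, counted from the reactant at its lowest located minimum, by 1.5 kcal/mol.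

The free energy of activation is the difference in Gibbs free energy between the saddle point and the reactant, the quantity that enters the rate of a step. With all modes harmonic, the step has a barrier that comes to 24.0 kcal/mol in free energy (harmonic, 1 atm) above the reactant at its lowest located minimum at ωB97M-V/def2-TZVP//B3LYP-D3(BJ)/def2-SVP in the gas phase. At B3LYP-D3(BJ)/def2-SVP in the gas phase, free energy (harmonic, 1 atm) in place of electronic energy moves the barrier, counted from the reactant at its lowest located minimum, by 0.0 kcal/mol: the two values count as about the same. The treatment of the low modes is the next choice, and here the step shows a barrier that comes to 23.7 kcal/mol in free energy (low modes after Grimme, 1 atm) above the reactant at its lowest located minimum at ωB97M-V/def2-TZVP//B3LYP-D3(BJ)/def2-SVP in the gas phase.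

The standard state comes at the end of the list, and the harmonic treatment then gives a barrier that comes to 24.0 kcal/mol in free energy (harmonic, 1 M) above the reactant at its lowest located minimum at ωB97M-V/def2-TZVP//B3LYP-D3(BJ)/def2-SVP in the gas phase. With the low modes after Grimme in that same standard state, the step shows a barrier that comes to 23.7 kcal/mol in free energy (low modes after Grimme, 1 M) above the reactant at its lowest located minimum at ωB97M-V/def2-TZVP//B3LYP-D3(BJ)/def2-SVP in the gas phase.

Where does the step lead? The step has a reaction energy of -18.7 kcal/mol in electronic energy between the minima at the two ends of the path at ωB97M-V/def2-TZVP//B3LYP-D3(BJ)/def2-SVP in the gas phase. It also has a reaction energy of -12.9 kcal/mol in electronic energy between the minima at the two ends of the path at B3LYP-D3(BJ)/def2-SVP in the gas phase.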